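A forecaster shown these two molecules would ask at once which ends meet. The drawing answers: `CC(C)(C)[CH:7]=[N+:6]=[N-:1].C/[CH:4]=[CH:3]\C=O>>CC(C)(C)[C@@H:7]1[N:6]=[N:1][C@@H:4](C)[C@H:3]1C=O`. The step drawn here, read from left to right, is a 1,3-dipolar cycloaddition of a diazo compound to an alkene. Partner A is `CC(C)(C)[CH:7]=[N+:6]=[N-:1]`, which bears N1, N6 and C7, and partner B is `C/[CH:4]=[CH:3]\C=O`, which bears C3 and C4. As drawn, C7 joins C3 and N1 joins C4, so a ring of five atoms closes, with a nitrogen-nitrogen double bond inside it. The tert-butyl group stays on C7, the aldehyde group on C3 and the methyl group on C4.

The forecaster reasoned that this pairing was the poorer of the two possible ones. It expected the diazo carbon to be the nucleophilic end and C4 the electrophilic end of the alkene, and it concluded that joining C7 to C3 would cost extra in the barrier. Loss of translational and rotational freedom should add a further cost to the free-energy barrier. The diazo carbon should be the better donor, so the forecaster inferred that C7-C3 would be the more developed of the new bonds and that N1-C4 would trail it. The forecaster concluded that the transition state would be central.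

Each item now needs a number. Does anything lie between the two ends of the path? The path runs in one stage, and the saddle point carries a single imaginary frequency of 396i cm-1. How long are the new contacts there? The optimised structure has a C7-C3 distance of 2.31 Å at the transition state. The forecast of 2.25 Å for C7-C3 turned out 0.06 Å too short, which counts as a hit. The other contact comes out as an N1-C4 distance of 2.13 Å. The forecast of 2.50 Å for N1-C4 turned out 0.37 Å too long. What are those distances to be measured against? The finished ring has a C7-C3 distance of 1.54 Å at the product end of the path and an N1-C4 distance of 1.49 Å.

Lengths alone leave open how much bonding has formed, so a second measure is needed. By bond order is meant the Wiberg bond order in the IAO basis, by charge the IAO charge, at B3LYP-D3(BJ)/def2-SVP. Among the bonds of the two partners, the calculation reports a C7-N6 bond order of 1.31 at the transition state, a C3-C4 bond order of 1.45 and an N6-N1 bond order of 2.22. And how far have the new bonds come? C7-C3 has covered 31% of the way to its product bond order, and N1-C4 has covered 37% of the way to its product bond order. The forecast that C7-C3 would be the more developed bond does not hold, since N1-C4 is slightly ahead. The two forming bonds have made 34% of their change in bond order on average. The blind forecast that the transition state would be central does not hold: this is an early transition state.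

How much charge crosses between the partners on the way to the saddle point? Partner A has given up 0.14 e of charge at the transition state, and partner B has taken up 0.14 e of charge at the transition state. Which pair of frontier orbitals lies closer? The gap from the HOMO of partner B to the LUMO of partner A at B3LYP-D3(BJ)/def2-SVP, 5.7 eV, is larger than the gap from the HOMO of partner A to the LUMO of partner B at B3LYP-D3(BJ)/def2-SVP, 3.9 eV.

Now the energies, whose terms have to be fixed: what follows is free energy (harmonic, 1 atm) at B3LYP-D3(BJ)/def2-TZVP on geometries from B3LYP-D3(BJ)/def2-SVP in the gas phase, with each barrier counted from the separated molecules, wherever nothing else is named. Does closing the ring pay at all? In the calculation the step has a reaction energy of -10.0 kcal/mol at B3LYP-D3(BJ)/def2-TZVP//B3LYP-D3(BJ)/def2-SVP in the gas phase, in free energy (harmonic, 1 atm), between the separate, relaxed molecules of the two sides. What must be spent on the way there? Distorting the partners and joining them are separate items: the 19.4 kcal/mol of electronic energy to distort partner A, the 8.3 kcal/mol of electronic energy to distort partner B and the electronic interaction energy of -20.9 kcal/mol between them add up to the barrier of 6.8 kcal/mol in electronic energy above the separated molecules at B3LYP-D3(BJ)/def2-SVP in the gas phase. Does the surrounding medium alter that electronic barrier? At B3LYP-D3(BJ)/def2-SVP, in electronic energy, the SMD (solvation model based on density) continuum model of acetonitrile in place of the gas phase moves the barrier, counted from the separated molecules, by 0.4 kcal/mol: the two values count as about the same. How much depends on the functional, once free energy is the measure? With the saddle point and the minima on both sides kept as optimised at B3LYP-D3(BJ)/def2-SVP, the barrier in free energy (harmonic, 1 atm) above the separated molecules in the gas phase comes to 22.3 kcal/mol at B3LYP-D3(BJ)/def2-SVP, 26.3 kcal/mol at M06-2X/def2-TZVP, 22.7 kcal/mol at PBE0-D3(BJ)/def2-TZVP, 25.1 kcal/mol at ωB97X-D/def2-SVP and 24.4 kcal/mol at B3LYP-D3(BJ)/def2-TZVP. The blind forecast of 27.0 kcal/mol for the barrier in free energy (harmonic, 1 atm) above the separated molecules at B3LYP-D3(BJ)/def2-TZVP//B3LYP-D3(BJ)/def2-SVP in the gas phase turned out 2.6 kcal/mol too high. For steps of this kind the more reliable ωB97M-V/def2-TZVP puts the reaction energy about 11 kcal/mol lower than B3LYP-D3(BJ)/def2-TZVP does, which would make it about -21 kcal/mol in free energy for this step.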